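`O=C(C(F)(F)F)/[CH:1]=[S+:9]/[O-:7].CCOC[C:2]#[CH:3]`

Look with me at one position in this series: the group on the methylene attached to the alkyne carbon C2. Four groups are tried there, ethoxy, trifluoromethyl, methoxymethyl and difluoromethyl. You meet them in four alkynes: `C#CCOCC` for ethoxy, `C#CCC(F)(F)F` for trifluoromethyl, `C#CCCOC` for methoxymethyl and `C#CCC(F)F` for difluoromethyl.

Every one of them meets the same reactant, `O=C(C(F)(F)F)/[CH:1]=[S+:9]/[O-:7]`. Read that structure atom by atom. C1 is doubly bonded to S9, S9 bears a formal positive charge, and the O7 attached to it bears a formal negative charge. C1 also carries a carbonyl group, and the carbonyl carbon bears a trifluoromethyl group of its own in all four members.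

Now take the ethoxy member as drawn: `O=C(C(F)(F)F)/[CH:1]=[S+:9]/[O-:7].CCOC[C:2]#[CH:3]>>CCOC[C:2]1=[CH:3][O:7][S:9][C@H:1]1C(=O)C(F)(F)F`. Which bonds change? Two bonds form, C1-C2 and O7-C3. C1-S9 drops to a single bond, and the triple bond C2-C3 is drawn double in the product. In the drawn product, C1, C2, C3, O7 and S9 make up a ring of five atoms. At the transition state, the reacting atoms form a ring of five atoms in every member.

Where does the variation sit relative to all this? C3 carries a hydrogen in each alkyne. C2 carries the methylene, and the varied group stands on that methylene, two bonds from the reacting atom C2. You can sort the groups by what is drawn. Two of them contain oxygen: in the ethoxy group the oxygen is bonded directly to the methylene, and in the methoxymethyl group a carbon stands between the methylene and the oxygen. The other two contain fluorine: a carbon on the methylene bears three fluorines in the trifluoromethyl group and two in the difluoromethyl group.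

So what do you want to know? How high is the barrier for each group, and which other quantity changes from member to member alongside it?

Before any energy appears, one convention: unless the sentence names something else, read every energy as electronic energy at ωB97M-V/def2-TZVP on geometries from B3LYP-D3(BJ)/def2-SVP in the gas phase and every barrier as measured from the separated molecules. How high is the climb, then? The calculation ranks the four members, in rising order of the barrier in electronic energy above the separated molecules at ωB97M-V/def2-TZVP//B3LYP-D3(BJ)/def2-SVP in the gas phase: the ethoxy member, 20.4 kcal/mol; the trifluoromethyl member, 22.7 kcal/mol, and the difluoromethyl member, 22.9 kcal/mol, and the methoxymethyl member, 23.2 kcal/mol, about the same.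

Take one other quantity at a time, beginning with the energy between the two sides of the equation. Set it beside the barriers: in rising order of the reaction energy in electronic energy between the separate, relaxed molecules of the two sides at ωB97M-V/def2-TZVP//B3LYP-D3(BJ)/def2-SVP in the gas phase: the ethoxy member, -56.5 kcal/mol; the trifluoromethyl member, -54.0 kcal/mol, and the methoxymethyl member, -53.6 kcal/mol, and the difluoromethyl member, -53.3 kcal/mol, about the same.

Next comes the geometry of the saddle point, and here a second convention is needed: charges are IAO charges and bond orders are Wiberg bond orders in the IAO basis, at B3LYP-D3(BJ)/def2-SVP. What about the new carbon-carbon bond? Measured in the optimised structures, in rising order of the length of C1-C2 at the transition state: the ethoxy member, 2.22 Å; the difluoromethyl member, 2.28 Å, and the methoxymethyl member, 2.29 Å, and the trifluoromethyl member, 2.29 Å, about the same.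

And the new carbon-oxygen bond? The optimised structures have O7-C3 at 2.09 Å at the transition state of the ethoxy member and O7-C3 at 2.06 Å at the transition state of the difluoromethyl member. Beside these stand O7-C3 at 2.05 Å at the transition state of the trifluoromethyl member and O7-C3 at 2.05 Å at the transition state of the methoxymethyl member.

Which of the two new bonds has come further in each member? At the transition state of the ethoxy member, C1-C2 and O7-C3 are about equally far along, and at the transition state of the trifluoromethyl member, O7-C3 and C1-C2 are about equally far along. Likewise, O7-C3 and C1-C2 are about equally far along at the transition state of the methoxymethyl member, and O7-C3 and C1-C2 are about equally far along at the transition state of the difluoromethyl member. And where on the path does the saddle point lie? The transition state is early in all four members.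

One quantity remains for you to compare: the charge on O7, the atom that gains the new bond to C3. The calculation places -0.65 e on O7 at the transition state of the ethoxy member and -0.63 e on O7 at the transition state of the trifluoromethyl member. Next to them you have -0.64 e on O7 at the transition state of the methoxymethyl member and -0.64 e on O7 at the transition state of the difluoromethyl member.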